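`C[C:7]([CH:2]=[CH2:9])=[CH2:8].CO/[CH:3]=[CH:1]/C#N`

Read off the drawings, C3 carries a methoxy group and C1 carries a cyano group, and both sit in the same alkene, `CO/[CH:3]=[CH:1]/C#N`. The diene runs C8, C7, C2, C9, and its group on C7 is the one change between the two reactions: methyl in `[CH2:9]=[CH:2][C:7](=[CH2:8])C`, trifluoromethyl in `[CH2:9]=[CH:2][C:7](=[CH2:8])C(F)(F)F`. Both products hold a six-membered carbon ring. C8 bonds to C3, the methoxy carbon, and C9 bonds to C1, the cyano carbon. C7 takes on no new partner, but it is bonded directly to C8, one of the two atoms at the end of the diene where a new bond forms. In the same step C7-C8, C9-C2 and C1-C3 drop to single bonds, and C2-C7 rises to a double bond. The transition state is endo in both reactions.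

From the structures the forecaster reasoned that the methyl group would push electron density into the diene. That should bring its occupied frontier orbital closer to the vacant orbital of the cyano-bearing partner. The forecaster expected the trifluoromethyl group to do the opposite and weaken the interaction that forms C8-C3. The forecaster judged the single methoxy group on C3 too weak a donor to make up for that loss. The forecaster concluded that the methyl member would have the lower barrier and also guessed the gap between the two.

The level is ωB97M-V/def2-TZVP//B3LYP-D3(BJ)/def2-SVP in the gas phase and the energies are given in electronic energy, unless something else is named; a barrier is counted from the separated molecules. The blind forecast that the methyl member would have the lower barrier does not hold: the barrier in electronic energy above the separated molecules at ωB97M-V/def2-TZVP//B3LYP-D3(BJ)/def2-SVP in the gas phase for the methyl member, 27.5 kcal/mol, is higher than that for the trifluoromethyl member, 23.9 kcal/mol. On the size of the gap, the blind forecast of 2.5 kcal/mol for the gap by which the methyl member would lie below the other, both barriers taken in electronic energy above the separated molecules at ωB97M-V/def2-TZVP//B3LYP-D3(BJ)/def2-SVP in the gas phase, came out 6.1 kcal/mol too large. Going from one member to the other, the barrier in electronic energy above the separated molecules at ωB97M-V/def2-TZVP//B3LYP-D3(BJ)/def2-SVP in the gas phase of the trifluoromethyl member lies 3.6 kcal/mol below that of the methyl member. For comparison, the barrier in electronic energy above the separated molecules at B3LYP-D3(BJ)/def2-SVP in the gas phase for the trifluoromethyl member, 17.6 kcal/mol, is lower than that for the methyl member, 21.3 kcal/mol.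

Now to the transition states themselves. Bond orders are Wiberg bond orders in the IAO basis and charges are IAO charges, at B3LYP-D3(BJ)/def2-SVP. The group on C7 stands one atom away from C8. The bonds to ask about are C8-C3 and its partner C9-C1. At the transition state of the trifluoromethyl member, C8-C3 and C9-C1 are about equally far along. How evenly do the bonds change in each member? The synchronicity at the transition state of the trifluoromethyl member, 0.99, is larger than that at the transition state of the methyl member, 0.89. As for the place on the path, the transition state is early in both members. Elsewhere at the transition state, the two members are about the same in the mean share of their change in bond order that the two forming bonds have made, the charge on C9, the charge on C8 and the charge on C3, all at the transition state.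

Where the step ends, the reaction energy in electronic energy between the separate, relaxed molecules of the two sides at ωB97M-V/def2-TZVP//B3LYP-D3(BJ)/def2-SVP in the gas phase for the trifluoromethyl member, -44.3 kcal/mol, is lower than that for the methyl member, -41.8 kcal/mol.

That leaves C1, the atom that holds the cyano group and receives C9. Here the charge on C1 at the transition state of the methyl member, -0.25 e, is more negative than that at the transition state of the trifluoromethyl member, -0.21 e. Does the charge on C1 go along with the barrier in this pair?

In this pair the lower barrier in electronic energy above the separated molecules at ωB97M-V/def2-TZVP//B3LYP-D3(BJ)/def2-SVP in the gas phase goes with the less negative charge on C1 at the transition state.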